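How high is the barrier for the step drawn here? `CN(C)C(=O)Cn1c(-c2cc[c:2]([Br:1])cc2)nc2cnccc21.[Cu:4]<-1([N:3]2CCCC2=O)<-[n]2c(-c3cccc[n]13)cccc2>>[Cu:4]<-1([c:2]2ccc(-c3nc4c(n3CC(N(C)C)=O)ccnc4)cc2)([N:3]2C(CCC2)=O)(<-[n]2c(-c3cccc[n]31)cccc2)[Br:1]`. The step is the cleavage of an aryl-halogen bond at a neutral copper complex, an oxidative addition. The ligands on Cu4 at the start include bipyridine and a deprotonated pyrrolidinone, and N3 sits in a five-membered lactam ring, bonded to its carbonyl carbon. The bipyridine holds Cu4 through both of its ring nitrogens. The aryl ring carries Br1 on C2 and, para to it, an imidazole fused to a pyridine ring; the imidazole carbon bearing that aryl ring lies between the imidazole nitrogens, and one of those nitrogens carries a methylene linked to a dimethylamide. Both energies and geometries rest on OrbMol v2 (a neural network potential). The two drawn molecules lie together as one complex at the start; the aryl halide is not yet bound to Cu4 at the start, and its approach is part of the climb. In the drawing Cu4-C2 and Cu4-Br1 form, and C2-Br1 breaks. The complex was taken as a singlet throughout.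

The forecaster had the drawing, the kind of step, the method and a note on the starting form, and no number. The forecaster took Cu4 as an electron-rich centre, with the neutral bipyridine chelate in place and the strong anionic nitrogen donor of the pyrrolidinone pushing the filled metal orbitals up, as nucleophilic as this class allowed. Even so, it judged that copper with a stable filled shell gave up electrons reluctantly, and that reaching a crowded high-valent centre was going to be costly. The forecaster judged the aryl bromide only mildly activated: the para heteroaryl group withdrew a little electron density and helped back-donation into the C2-Br1 antibonding orbital, yet it lay remote from the reaction centre and added no hindrance. The amide arm and the pyridine nitrogen seemed likely to hold the starting adduct through noncovalent contacts that were partly lost at the transition state, so the forecaster took no help from them for the barrier. It pictured a concerted saddle point with substantial charge transfer, which the gas phase did nothing to stabilise, and it settled on a substantial climb. The product gained Cu4-C2 and Cu4-Br1 but had lost the strong C2-Br1 bond, so it placed the end uphill. It reasoned that an uphill step pointed to a late saddle point, with Cu4-C2 already near bonding length and C2-Br1 well stretched.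

The geometries come first. C2-Br1 comes to 2.23 Å at the top of the barrier, against 1.89 Å in the starting form and 2.93 Å in the final form. On C2-Br1 in the transition structure the forecaster gave 2.25 Å, which is 0.02 Å too long. Cu4-C2 goes from 2.05 Å at the top of the barrier to 1.89 Å in the final form. The guess for Cu4-C2 in the transition structure, 1.98 Å, turned out 0.07 Å too short. At the top of the barrier Cu4-Br1 is 2.38 Å, in the final form 2.32 Å. The angle C2-Cu4-Br1 runs from 60° at the top of the barrier to 88° in the final form, and Cu4-N3 runs from 1.95 Å at the top of the barrier to 1.88 Å in the final form. OrbMol v2 aims to copy ωB97M-V/def2-TZVPD, and a small network trained at that level on like steps corrected its electronic energies. The energies complete the account. Numbers mean gas-phase electronic energy, measured from the starting form. The step passes through a saddle point 29.9 kcal/mol above the start. The barrier counts from a single arrangement and conformer of the partners, and a lower one is not ruled out. The guess for the barrier, 29.0 kcal/mol, proved 0.9 kcal/mol too low. The second minimum sits 21.3 kcal/mol above the first. That leaves 8.6 kcal/mol for the reverse step. On end minus start the forecaster named 11.0 kcal/mol, which is 10.3 kcal/mol too low. Copper holds one nitrogen of the chelating ligand only loosely at the end of this step.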